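Question: for the fragmentation `C[C:9](=[CH2:6])[CH2:8][C:5](C)(C)[CH:1]=O>>C[C:9]([CH3:6])=[CH2:8].C[C:5](C)=[C:1]=O`, what would one forecast from the structures alone for the barrier, for the lengths of the changing bonds and for the look of the transition state, and what does the calculation give?

The forecaster pictured a retro-ene fragmentation on seeing the structures. In the forecaster's view the hydrogen to be handed over should be firmly bound to its aldehyde carbon. The forecaster judged the ketene product to be less stable than an ordinary carbonyl compound, and it reasoned that the products should therefore lie above the reactant in energy. From that the forecaster inferred that the transition state would be late. It reasoned that the two methyl groups on C5 would stabilise the character developing at that carbon as its bond to C8 lengthens. The forecaster thought that the methyl group on C9 would stabilise the developing double bond to C8. The forecaster mistook C5-C8 for an unactivated carbon-carbon single bond, though C8 is allylic and C5 is α to the carbonyl group; it argued that cleaving an unactivated bond to make a ketene should cost much energy even with these aids, and its barrier was guessed on those grounds. For the geometry the forecaster expected C5-C8 to be stretched beyond the breaking point. It expected the new bond C6-H1 to be short already, as would suit a late transition state.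

The drawn structures give the following. The reactant is `C[C:9](=[CH2:6])[CH2:8][C:5](C)(C)[CH:1]=O`. The products are `C[C:9]([CH3:6])=[CH2:8]` and `C[C:5](C)=[C:1]=O`. Between reactant and products C6-H1 forms, C1-H1 breaks and C5-C8 breaks. C5-C1 rises to a double bond, C9-C8 rises to a double bond, and C9-C6 drops to a single bond. The reacting atoms H1, C1, C5, C8, C9 and C6 form a ring of six atoms at the transition state.

The energies are electronic energies at B3LYP-D3/TZVP in the gas phase, each side as the set optimised it, each molecule on its own: the energies and the saddle point come from the RGD1 data set, which assigned the saddle point to this reaction with a trained classifier and reports no path followed from it at a DFT level. Ours are the bond orders (Wiberg, IAO basis) and the IAO charges, at B3LYP-D3(BJ)/def2-SVP on the set's geometries.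

The answer begins with the hydrogen between its two carbons. The optimised saddle point has C6-H1 measuring 1.28 Å at the transition state. On this new bond to hydrogen: the forecast of 1.40 Å for C6-H1 came out 0.12 Å too long, which counts as a hit. Its counterpart on the aldehyde side is C1-H1 measuring 1.54 Å. The answer then turns to the carbon-carbon bond. There the calculation finds C5-C8 measuring 2.09 Å. The forecast of 2.15 Å for C5-C8 came out 0.06 Å too long, which counts as a hit.

The bond orders describe the same picture in another measure. The three forming and breaking bonds appear as C6-H1 with a bond order of 0.59, C1-H1 with a bond order of 0.32 and C5-C8 with a bond order of 0.48. The three bonds that only change their order appear as C5-C1 with a bond order of 1.28, C9-C8 with a bond order of 1.43 and C9-C6 with a bond order of 1.28. Expressed as shares of each bond's change: C6-H1 has made 62% of its change in bond order, C1-H1 has made 64% of its change in bond order, and C5-C8 has made 50% of its change in bond order. On average the three forming and breaking bonds stand at 59% of their change in bond order. The analysis also yields a synchronicity of 0.92 at the transition state. As to where the saddle point stands between the two sides, the blind forecast that the transition state would be late does not hold: the transition state is central.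

The energies come at the close of the answer. The two sides are separated by an 18.1 kcal/mol reaction energy. For the back reaction the computed figure is a reverse barrier of 47.4 kcal/mol above the separate products. In the forward direction the saddle point means a 65.5 kcal/mol barrier above the reactant. Regarding this height, the blind forecast of 48.0 kcal/mol for the barrier came out 17.5 kcal/mol too low.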